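`CC(C)/[CH:5]=[S+:2]/[O-:8].c1cc(C[C:6]#[CH:9])co1>>CC(C)[C@@H:5]1[S:2][O:8][CH:9]=[C:6]1Cc1ccoc1`

`CC(C)/[CH:5]=[S+:2]/[O-:8].COC(=O)CC[C:6]#[CH:9]>>COC(=O)CC[C:6]1=[CH:9][O:8][S:2][C@@H:5]1C(C)C`

The two reactions drawn here belong to one class: read from left to right, each is a 1,3-dipolar cycloaddition of a sulfine (a thiocarbonyl oxide) to an alkyne.

The one change between the two structures lies on the alkyne: the 3-furyl member carries a 3-furyl group where the (methoxycarbonyl)methyl member carries a (methoxycarbonyl)methyl group. Everything else in the drawings is shared. The sulfine is the same molecule in both reactions, a three-atom unit in which C5 is double-bonded to S2 and S2 bears O8; the drawing puts a positive charge on S2 and a negative charge on O8, and C5 carries one hydrogen and an isopropyl group. The alkyne in both is terminal: C9 carries a hydrogen, C6 carries a methylene, and C6-C9 is the triple bond. Two bonds form, C5-C6 and O8-C9, and no bond is drawn as breaking. C5-S2 drops to a single bond and C6-C9 drops to a double bond. The changed group stands on that methylene, one carbon away from C6, an atom that gains a bond. Each product is a five-membered ring of C5, S2, O8, C9 and C6, with the double bond between C6 and C9, the isopropyl group on C5 and the methylene, still carrying the changed group, on C6.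

The kind of energy and the level stay the same throughout: electronic energy, at B3LYP-D3(BJ)/def2-SVP; one set of geometries, from the gas phase, serves both media; no lower barrier is named where the two lie within 1.0 kcal/mol; both members' barriers are counted from the separated molecules. For the 3-furyl member the barrier in the gas phase is 10.7 kcal/mol, for the (methoxycarbonyl)methyl member it is 12.2 kcal/mol, a gap of 1.5 kcal/mol with the 3-furyl member as the lower. In a conductor-like polarizable continuum model of toluene the barrier is 12.8 kcal/mol for the 3-furyl member and 13.6 kcal/mol for the (methoxycarbonyl)methyl member: 0.8 kcal/mol apart, and so too close to call. Set against the gas phase, the conductor-like model of toluene moves the 3-furyl member's barrier by +2.1 kcal/mol and the (methoxycarbonyl)methyl member's by +1.4 kcal/mol; the gap, the (methoxycarbonyl)methyl member's barrier less the 3-furyl member's, goes from +1.5 kcal/mol to +0.8 kcal/mol: a move of 0.7 kcal/mol. Among 562 counted pairs that 457 reactions of the class form, the median size of a barrier's move is 1.6 kcal/mol, that of a gap's move 0.2 kcal/mol; 0.5 kcal/mol or less is the move of eight gaps in ten; counted over the 276 pairs whose gap is called in the gas phase: the same order in the conductor-like model of toluene in 243, the other order in none, too close to call in 33; the count takes in this pair too. If a further pair of this class is in question, carry the gap over from the gas phase to the conductor-like model of toluene unchanged and allow 0.5 kcal/mol, which covers eight cases of ten; a single barrier is another matter: its median move, 1.6 kcal/mol, is at least twice the gap's, 0.2 kcal/mol; the 0.5 kcal/mol comes from the spread of the gaps' moves and says nothing of the error of the continuum model. For this pair the gap's move is 0.7 kcal/mol: beyond the 0.5 kcal/mol that covers eight cases of ten; and the order that is called in the gas phase cannot be called in the conductor-like model of toluene.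

How often such an estimate holds was counted on some computed cases of the class; for further cases it may hold less often.

Oxidised sulfur needs a larger basis than def2-SVP. Outside that comparison, on the same geometries, the more reliable ωB97M-V/def2-TZVP gives gas-phase barriers of 21.8 kcal/mol for the 3-furyl member and 23.0 kcal/mol for the (methoxycarbonyl)methyl member.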